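From `C/[CH:2]=[C:8](/C)N.N[NH:5][CH3:7]>>C[CH:2]([C:8](C)(N)[NH:5]N)[CH3:7]`, the bonds to be made and broken are named by their atom labels: C7-C2 and N5-C8 are to be made, and C7-N5 is to be broken. In this step a carbon-carbon bond forms, a carbon-nitrogen bond forms, a carbon-nitrogen bond breaks and a carbon-carbon double bond becomes a single bond; the steps of its class, steps that start from two molecules, taken from a public data set and computed anew, all share this pattern of bonds between the same elements. In the steps of one class the same bonds change and the same ones share an atom; the members have at most 10 non-hydrogen atoms. One molecule is an enamine, `C/[CH:2]=[C:8](/C)N`. Its double bond joins C2 and C8; C2 bears one hydrogen and a methyl group, and C8 bears a methyl group and an amino group. The other molecule is methylhydrazine, `[CH3:7][NH:5]N`. Its inner nitrogen N5 bears one hydrogen, a terminal amino group and the methyl carbon C7. Each atom of the enamine double bond takes up one of the two ends of C7-N5: C7 goes to C2, and N5 goes to C8, the carbon that bears the amino group. C8-C2 drops to a single bond. At the saddle point the reacting atoms C2, C8, N5 and C7 form a ring of four atoms. In the product, `C[CH:2]([CH3:7])[C:8](C)(N)[NH:5]N`, C2 bears two methyl groups and one hydrogen, C8 is a saturated carbon bearing a methyl group, an amino group and N5, and N5 is bonded to C8 in place of C7. B3LYP-D3(BJ)/def2-SVP, gas phase, for energies, geometries and harmonic frequencies alike; in this class two molecules meet at the saddle point, and both barriers count from the separated molecules. Zero-point energy is what a molecule's vibrations keep at absolute zero; a barrier takes in its change from starting point to saddle point. -0.5 kcal/mol: that is the correction of this step, whose barrier is 75.5 kcal/mol in electronic energy and 75.0 kcal/mol with zero-point energy. Four in five of 210 counted steps of the class show a correction from +0.3 kcal/mol to +1.9 kcal/mol, median +1.1 kcal/mol; this step's correction lies under that range. A margin of 0.8 kcal/mol around the electronic barrier plus 1.1 kcal/mol took in at least four in five of these steps: keep it for a further step. Here: 75.5 kcal/mol plus 1.1 kcal/mol makes 76.6 kcal/mol, against 75.0 kcal/mol computed: 1.6 kcal/mol apart, outside the margin.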